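`C[C@@H:4]1[CH:2]=[CH:6][CH2:8][O:1][S@:9]1=O>>C/[CH:4]=[CH:2]/[CH:6]=[CH2:8].O=[S:9]=[O:1]`

`COC[C@@H:4]1[CH:2]=[CH:6][CH2:8][O:1][S@:9]1=O>>COC/[CH:4]=[CH:2]/[CH:6]=[CH2:8].O=[S:9]=[O:1]`

The two reactions shown share their class: either one, taken from left to right as drawn, is a retro-hetero-Diels-Alder loss of sulfur dioxide from a sultine to a diene.

The group on C4 is the one change between the two structures: a methyl group in the methyl member, a methoxymethyl group in the methoxymethyl member. On the left-hand side of each reaction stands one molecule, a six-membered ring of C4, C2, C6, C8, O1 and S9, with a double bond between C2 and C6 and an exocyclic oxygen doubly bonded to S9. On the right-hand side stand two molecules: an open-chain diene running C4, C2, C6, C8, and sulfur dioxide, made up of S9, O1 and the exocyclic oxygen of the ring. In both reactions two ring bonds break, C4-S9 and C8-O1. C4-C2 and C6-C8 are drawn single on the left-hand side, and each rises to a double bond. C2-C6 drops to a single bond. O1-S9 rises to a double bond. The changed group sits directly on C4, an atom whose bonds change, on both sides: in the ring on the carbon bound to S9, in the diene on a terminal carbon of the chain. In the methoxymethyl member, the oxygen of the group is joined to the carbon bound to C4.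

Structures are not part of the comparison: reactants and products are the gas-phase ones in both media; for both members the reaction energy is taken between the separate, relaxed molecules of the two sides, right-hand side less left-hand side; the level B3LYP-D3(BJ)/def2-SVP and electronic energy are common to the four reaction energies; reaction energies are ranked with their signs, the more negative being the lower, and not ranked at 1.0 kcal/mol or less apart.

The reaction energies in the gas phase are 14.0 kcal/mol (the methyl member) and 15.2 kcal/mol (the methoxymethyl member), so that the methyl member lies 1.2 kcal/mol lower.

In a conductor-like polarizable continuum model of acetonitrile the reaction energy of the methyl member is 14.9 kcal/mol and that of the methoxymethyl member 15.5 kcal/mol, 0.6 kcal/mol from each other: no lower member is named.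

The difference, the methoxymethyl member's reaction energy less the methyl member's, is what a formal exchange would cost or give: the methoxymethyl member's reaction forwards together with the methyl member's backwards.

As the medium changes, the methyl member's reaction energy shifts by +0.9 kcal/mol, the methoxymethyl member's by +0.3 kcal/mol; the difference was +1.2 kcal/mol and becomes +0.6 kcal/mol: a change of 0.6 kcal/mol.

For this class the count runs over 306 pairs, which draw on 266 reactions: a pair's difference changes by a median of 0.3 kcal/mol, against 0.6 kcal/mol for a reaction energy alone, both as sizes; in eight pairs out of ten the change is 0.7 kcal/mol or less; ranking is possible in the gas phase for 159 pairs: in the conductor-like model of acetonitrile the ranking comes out the same in 140, opposite in none, too close to call in 19; this pair is one of the pairs counted for the class.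

For a pair of the class that was not counted, carry the difference in the gas phase over unchanged; eight times out of ten the difference in the conductor-like model of acetonitrile lies within 0.7 kcal/mol of that; the lower member stays the lower in 140 of 159 pairs that can be ranked; a difference changes by 0.3 kcal/mol in the median, a reaction energy on its own shifts by 0.6 kcal/mol: at least twice as much; the 0.7 kcal/mol reflects how the differences scatter, not how accurate the continuum model is.

This pair's own difference changes by 0.6 kcal/mol between the two settings, within the rule's 0.7 kcal/mol; the methyl member lies lower in the gas phase, while in the conductor-like model of acetonitrile no lower member can be named.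

How often such an estimate holds was counted on some computed cases of the class; for further cases it may hold less often.

Oxidised sulfur needs a larger basis than def2-SVP. The gas-phase reaction energies are better taken from ωB97M-V/def2-TZVP, which on the same geometries gives +7.9 kcal/mol for the methyl member and +8.7 kcal/mol for the methoxymethyl member.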